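`[C@H]1(O)CCC[C@@H]1n1c2nc([O:3][C@@H:4]3[C@H:8]([CH3:5])[CH2:6][C@H:9]([CH3:2])[CH2:1][CH2:7]3)nc(N)c2c(=O)cc1`

Start with what stays the same on both sides of this step: the fused heteroaromatic rings, the cyclopentane ring with its hydroxyl group, and the ether link through O3 all keep their places. Here is the molecule: `[C@H]1(O)CCC[C@@H]1n1c2nc([O:3][C@@H:4]3[C@H:8]([CH3:5])[CH2:6][C@H:9]([CH3:2])[CH2:1][CH2:7]3)nc(N)c2c(=O)cc1`

Read it from the amino group outward. You find a pyrimidine ring carrying that amino group, fused to a pyridone ring whose nitrogen bears the cyclopentane ring. The pyrimidine ring also holds O3, and O3 leads to C4 of the ring that concerns you. No bond forms or breaks: this is a cyclohexane ring passing out of its chair. The moving part is the path C9-C1-C7-C4-C8-C6, which takes you round that ring, with a methyl group on C9 and another on C8. OrbMol v2 (a neural network potential) yielded both geometries and energies. How does each group stand at the outset? In the chair, C2 on C9 is equatorial, O3 on C4 is axial and C5 on C8 is equatorial.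

The forecaster took this chair to be already the better of the pair, with only the oxygen paying a penalty, and a mild one, as the heteroaromatic group could swing away from the ring. The baseline was parent cyclohexane, with its climb to a half-chair-like transition region and its gap to the twist-boat. Flattening around C7, C4 and C8 was expected to push O3 and C5 towards eclipsing, which added a little, while relief of the contacts between O3 and the hydrogens on C6 and C1 took a little away. The forecaster judged that these effects nearly cancelled, leaving the barrier about at the parent value. In the twist-boat, the methyl groups were thought able to take pseudo-equatorial sites and avoid flagpole contact, and the oxygen escaped its axial strain, though the gauche relation between O3 and C5 persisted. Some stabilising dispersion between the aromatic group and the ring was perhaps lost. On balance, the end form was placed slightly below the parent gap.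

Now turn to the calculation. The potential was trained to match ωB97M-V with def2-TZVPD. Where does the ring go? A chair stands at the start and a twist-boat at the end. How far does it pucker along the way? The ring's puckering amplitude is 0.56 Å in the chair, 0.58 Å in the transition structure and 0.79 Å in the twist-boat. Counting starts at the first minimum, in gas-phase electronic energy. To leave, the ring has to cross an 11.8 kcal/mol barrier. The path was traced from one initial conformer. How did the forecast fare here? For the barrier the forecast stood at 10.5 kcal/mol, 1.3 kcal/mol too low. And where does the step finish? The step ends 6.4 kcal/mol above its start, and from there you face a return barrier of 5.4 kcal/mol. How did the forecast fare on that figure? The guess for end minus start, 5.0 kcal/mol, ended up 1.4 kcal/mol too low. What about the forecaster's ranking of the chairs? A chair with an axial group need not be the lower of the ring's two chairs. The other chair lies beyond this step and was not calculated.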